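The forecaster in this case saw the drawn structures, the bonds that change, the level, the medium and what was asked; it saw no number from the calculation. This discussion starts from the same position, with the reaction as drawn: `C/[N:6]=[N+:3](\C)[N-:2]C(=O)CC#N.FC(F)[C:5]#[CH:1]>>C[N:6]1[N:3](C)[N:2](C(=O)CC#N)[C:5](C(F)F)=[CH:1]1`.

As drawn, from left to right, this step is a 1,3-dipolar cycloaddition of an azimine to an alkyne.

Partner A is `C/[N:6]=[N+:3](\C)[N-:2]C(=O)CC#N`, which bears N2, N3 and N6, and partner B is `[CH:1]#[C:5]C(F)F`, which bears C1 and C5.

The structures can be read directly. In partner A a chain of three nitrogens runs from N6, which bears a methyl group, through N3, which bears a second methyl group and the formal positive charge, to N2, which bears the formal negative charge and the cyanoacetyl group. In partner B a triple bond joins C5, which bears the difluoromethyl group, to the terminal carbon C1, which bears a hydrogen. Two new bonds form, N6-C1 and N2-C5, and they close a ring of five atoms. N6-N3 drops to a single bond, and the triple bond C1-C5 drops to a double bond. The methyl groups stay on N6 and N3, and the cyanoacetyl group stays on N2.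

The forecaster reasoned that the carbonyl next to N2 would delocalize the negative charge, and that N6, with only its methyl group, would be the more nucleophilic end. It reasoned that the difluoromethyl group on C5 would withdraw electron density and make the terminal carbon C1 the more electrophilic site. The forecaster concluded that the strongest donor-acceptor match would be N6 with C1. It expected N6-C1 to be the shorter forming bond at the transition state and N2-C5 to be noticeably longer. The forecaster inferred from such lengths a transition state in a central position between reactants and product. The forecaster thought that a reactive azimine and an alkyne with a lowered acceptor orbital should give a barrier below that of an unactivated pairing. It reasoned that the bending of the dipole and the lost delocalization of the acyl-stabilized charge would keep the barrier from being negligible.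

The calculation now takes up the same questions, beginning with the overall course of the step. Along the path the bonds change in one stage.

How far apart are the reacting atoms at the point of highest energy? The optimised structure has N6-C1 measuring 2.07 Å at the transition state. The forecast of 2.15 Å for N6-C1 was 0.08 Å too long, which counts as a hit.

The second forming bond comes next, with N2-C5 measuring 2.21 Å. The forecast of 2.40 Å for N2-C5 was 0.19 Å too long.

N2-C5 at the transition state, 2.21 Å, is longer than N6-C1, 2.07 Å. The finished ring has N6-C1 measuring 1.39 Å at the product end of the path and N2-C5 measuring 1.44 Å.

Lengths alone leave open how far the electronic change has gone, and bond orders address that question. Charges are IAO charges and bond orders are Wiberg bond orders in the IAO basis, at B3LYP-D3(BJ)/def2-SVP. The calculation assigns a bond order of 0.38 for N6-C1 at the transition state and a bond order of 0.27 for N2-C5. The three bonds already present in the partners stand at a bond order of 1.33 for N6-N3, a bond order of 2.48 for C1-C5 and a bond order of 1.24 for N3-N2.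

N6-C1 has covered 32% of the way to its product bond order. In the same way, N2-C5 has covered 27% of the way to its product bond order. On average the two forming bonds stand at 30% of their change in bond order. N6-C1 and N2-C5 are about equally far along at the transition state. The blind forecast that the transition state would be central does not hold: this is an early transition state.

Energies remain to be discussed. What follows is electronic energy with zero-point energy at ωB97M-V/def2-TZVP on geometries from B3LYP-D3(BJ)/def2-SVP in the gas phase wherever nothing else is named, with each barrier counted from the separated molecules.

What do the frontier orbitals of the separated partners look like? Partner A has the HOMO of partner A at -6.9 eV at B3LYP-D3(BJ)/def2-SVP and the LUMO of partner A at -2.3 eV at B3LYP-D3(BJ)/def2-SVP. Partner B has the HOMO of partner B at -8.5 eV at B3LYP-D3(BJ)/def2-SVP and the LUMO of partner B at -0.1 eV at B3LYP-D3(BJ)/def2-SVP. The gap from the HOMO of partner A to the LUMO of partner B at B3LYP-D3(BJ)/def2-SVP, 6.8 eV, is larger than the gap from the HOMO of partner B to the LUMO of partner A at B3LYP-D3(BJ)/def2-SVP, 6.2 eV.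

The energy at the transition state can be divided between the partners and their contact. The 10.0 kcal/mol of electronic energy to distort partner A, the 9.8 kcal/mol of electronic energy to distort partner B and the electronic interaction energy of -17.8 kcal/mol between them add up to the barrier of 2.0 kcal/mol in electronic energy above the separated molecules at B3LYP-D3(BJ)/def2-SVP in the gas phase. The electronic distortion energy of partner A at B3LYP-D3(BJ)/def2-SVP in the gas phase, 10.0 kcal/mol, and that of partner B, 9.8 kcal/mol, are about the same.

Across the whole step the calculation gives a reaction energy of -60.7 kcal/mol in electronic energy with zero-point energy between the separate, relaxed molecules of the two sides at ωB97M-V/def2-TZVP//B3LYP-D3(BJ)/def2-SVP in the gas phase.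

A further question concerns the medium. Going from the gas phase to the SMD (solvation model based on density) continuum model of acetonitrile at B3LYP-D3(BJ)/def2-SVP, in electronic energy, raises the barrier, counted from the separated molecules, by 2.6 kcal/mol. Going from the gas phase to the SMD (solvation model based on density) continuum model of toluene at B3LYP-D3(BJ)/def2-SVP, in electronic energy, moves the barrier, counted from the separated molecules, by 0.9 kcal/mol, which counts as about the same.

The height of the barrier comes last. The barrier in electronic energy with zero-point energy above the separated molecules in the gas phase, always with the saddle point and the minima on both sides as optimised at B3LYP-D3(BJ)/def2-SVP, comes to 2.9 kcal/mol at B3LYP-D3(BJ)/def2-SVP, 10.4 kcal/mol at B3LYP/6-31G(d), 7.1 kcal/mol at M06-2X/6-311+G(d,p), 5.8 kcal/mol at ωB97X-D/def2-SVP and 8.8 kcal/mol at ωB97M-V/def2-TZVP. The blind forecast of 14.0 kcal/mol for the barrier in electronic energy with zero-point energy above the separated molecules at ωB97M-V/def2-TZVP//B3LYP-D3(BJ)/def2-SVP in the gas phase was 5.2 kcal/mol too high.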